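Let us start with what the forecaster has on the board and what it lacks. It has the two structures, the list of bonds that change, the level, the medium and the question. It has no number from the calculation. Here is the reaction as it sees it: `CN[NH2:4].[H]/N=[C:8](/C)[CH2:6]C>>C[CH3:6].[H]/N=[C:8](/C)[NH:4]NC`. Partner A is `CN[NH2:4]`, which bears N4 and H4, and partner B is `[H]/N=[C:8](/C)[CH2:6]C`, which bears C6 and C8.

Let us read the labels with care. In partner A, N4 is the terminal nitrogen and carries H4, and it is bonded to a second nitrogen that bears the methyl group. In partner B, C8 is the imine carbon, with a double bond to nitrogen, a methyl group and the methylene carbon C6 of an ethyl group. Four bonds stand on the list: C8-N4 forms, C6-H4 forms, N4-H4 breaks and C6-C8 breaks. The ethyl group leaves C8 as ethane with H4 attached, and N4 takes its place on C8. At the saddle point the reacting atoms form a ring of four atoms: N4, H4, C6 and C8.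

Now for the forecaster's reasoning. The forecaster reasoned that the double bond to nitrogen would make C8 electrophilic. It reasoned that the neighbouring lone pair would make N4 a good nucleophile. From that pairing, C8-N4 should be largely formed at the transition state. The forecaster pictured C6-C8 as stretched well past its normal length at that point. The forecaster thought that cleaving an unactivated carbon-carbon single bond would be very costly. It thought the same of moving a hydrogen from nitrogen to a carbon that would accept it poorly. It expected the ring of four atoms to force the hydrogen to bridge at awkward angles. It argued that no group on C6 would stabilise a developing charge. The forecaster inferred from these costs a figure for the barrier. The forecaster concluded that the advanced nitrogen-carbon bonding and the remaining carbon-carbon contact would balance in a central transition state.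

Now we turn to the calculation, with one line of bookkeeping for the board: what follows is electronic energy at ωB97M-V/def2-TZVP on geometries from B3LYP-D3(BJ)/def2-SVP in the gas phase wherever nothing else is named, with each barrier counted from the separated molecules. We start by splitting the climb between the partners: the 9.8 kcal/mol of electronic energy to distort partner A, the 74.5 kcal/mol of electronic energy to distort partner B and the electronic interaction energy of -12.2 kcal/mol between them add up to the barrier of 72.1 kcal/mol in electronic energy above the separated molecules at B3LYP-D3(BJ)/def2-SVP in the gas phase. The climb we carry forward is a barrier of 80.4 kcal/mol in electronic energy above the separated molecules at ωB97M-V/def2-TZVP//B3LYP-D3(BJ)/def2-SVP in the gas phase. The blind forecast of 57.0 kcal/mol for the barrier in electronic energy above the separated molecules at ωB97M-V/def2-TZVP//B3LYP-D3(BJ)/def2-SVP in the gas phase lies 23.4 kcal/mol under the calculated value. The whole step comes to a -8.3 kcal/mol reaction energy in electronic energy between the separate, relaxed molecules of the two sides at ωB97M-V/def2-TZVP//B3LYP-D3(BJ)/def2-SVP in the gas phase. The frontier orbitals go on the board as well: the gap from the HOMO of partner A to the LUMO of partner B at B3LYP-D3(BJ)/def2-SVP, 6.4 eV, is smaller than the gap from the HOMO of partner B to the LUMO of partner A at B3LYP-D3(BJ)/def2-SVP, 8.3 eV.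

Next comes the geometry of the saddle point, bond by bond. For the new bond at C8 we write C8-N4 at 1.40 Å at the product end of the path and C8-N4 at 1.62 Å at the transition state. The forecast of 1.65 Å for C8-N4 is 0.03 Å longer than the calculated value and counts as a hit. The carbon-carbon bond under cleavage gives C6-C8 at 1.52 Å at the reactant end of the path and C6-C8 at 2.21 Å at the transition state. The forecast of 2.15 Å for C6-C8 is 0.06 Å shorter than the calculated value and counts as a hit. H4 is the remaining question, with N4-H4 at 1.02 Å at the reactant end of the path and N4-H4 at 1.12 Å at the transition state on its old side. On its new side stand C6-H4 at 1.68 Å and C6-H4 at 1.10 Å at the product end of the path.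

We still want one scale for all four bonds. By bond order is meant the Wiberg bond order in the IAO basis, by charge the IAO charge, at B3LYP-D3(BJ)/def2-SVP. On that scale, C8-N4 has made 65% of its change in bond order at the transition state, and C6-C8 has made 65% of its change in bond order. For the two bonds to H4, N4-H4 has made 33% of its change in bond order, and C6-H4 has made 20% of its change in bond order. On average the four forming and breaking bonds stand at 46% of their change in bond order, with a synchronicity of 0.72 at the transition state. The path has a single stage. That brings us to the look of the saddle point: the blind forecast that the transition state would be central holds: the transition state is central.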